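`CC[N+:4](=[CH2:6])[O-:7].CC(=O)OCC[C:9]#[CH:3]`

One group separates the two reactions: the ethyl group on N4 of `C=[N+]([O-])CC` gives way to a cyclopropyl group in `C=[N+]([O-])C1CC1`. Nothing else in the two drawings differs, and both molecules meet the same partner, `C#CCCOC(C)=O`. The ethyl member, with its reacting atoms labelled, is drawn as `CC[N+:4](=[CH2:6])[O-:7].CC(=O)OCC[C:9]#[CH:3]>>CC[N:4]1[CH2:6][CH:3]=[C:9](CCOC(C)=O)[O:7]1`. Two bonds form, C6-C3 and O7-C9, and a five-membered ring closes that contains N4, C6, C3, C9 and O7. The product is `CC[N:4]1[CH2:6][CH:3]=[C:9](CCOC(C)=O)[O:7]1` in the ethyl member and `CC(=O)OCC[C:9]1=[CH:3][CH2:6][N:4](C2CC2)[O:7]1` in the cyclopropyl member. In each product, C9 carries the chain with the ester group, C3 carries a hydrogen, and N4 keeps the group that was varied. The three-membered ring of the cyclopropyl group stays intact as drawn.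

Where, then, does the change sit? N4 forms no new bond in the drawing, but it is joined directly to C6 and to O7, and both of these atoms do. The varied group therefore stands on an atom next to two bond-forming atoms. This placement leaves several questions open. How high is the barrier in each member? How long is each new bond at the transition state, and how far has each come? Where does each step end?

Unless the sentence names something else, read every energy as electronic energy at ωB97M-V/def2-TZVP on geometries from B3LYP-D3(BJ)/def2-SVP in the gas phase and every barrier as measured from the separated molecules. From the ethyl member to the cyclopropyl member the barrier in electronic energy above the separated molecules at ωB97M-V/def2-TZVP//B3LYP-D3(BJ)/def2-SVP in the gas phase goes up by 1.1 kcal/mol, from 11.5 kcal/mol to 12.6 kcal/mol.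

Now the transition states, where the reacting atoms form a ring of five atoms in each member. For the bond changes, bond orders are Wiberg bond orders in the IAO basis, at B3LYP-D3(BJ)/def2-SVP. On the position along the path, the transition state is early in both members. The structures show C6-C3 at 2.15 Å and O7-C9 at 2.19 Å at the transition state of the ethyl member, beside C6-C3 at 2.10 Å and O7-C9 at 2.17 Å at the transition state of the cyclopropyl member.

N4 is bonded to C6, and the bond to take up next is C6-C3. C6-C3 at the transition state of the cyclopropyl member, 2.10 Å, is shorter than that bond at the transition state of the ethyl member, 2.15 Å.

O7 is also bonded to N4, and the other new bond is O7-C9. What do the remaining measures of the two structures show? The two members are about the same in the O7-C9 distance, the share of its change in bond order that C6-C3 has made and the share of its change in bond order that O7-C9 has made, all at the transition state.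

Where does each step end? The reaction energy in electronic energy between the separate, relaxed molecules of the two sides at ωB97M-V/def2-TZVP//B3LYP-D3(BJ)/def2-SVP in the gas phase for the ethyl member, -52.6 kcal/mol, and that for the cyclopropyl member, -53.2 kcal/mol, are about the same.

How far does the effect on the barrier hang on the level of theory? The barrier in electronic energy above the separated molecules at B3LYP-D3(BJ)/def2-SVP in the gas phase for the ethyl member, 5.0 kcal/mol, is lower than that for the cyclopropyl member, 6.5 kcal/mol.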